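On seeing the two structures, the forecaster pictured a pair of hydrogen atoms handed over within one ring. As drawn, partner A is `[NH2:6][CH:5]=O`, which bears H6, C5, N6 and H5, and partner B is `C=[CH:9][OH:8]`, which bears O8 and C9. The drawn equation fixes the bookkeeping. H5-C9 forms and H6-O8 forms. C5-H5 breaks, N6-H6 breaks and C9-O8 breaks. The products are `O`, `C=C` and `N=C=O`, and the reacting atoms form a ring of six atoms at the saddle point.

The forecaster reasoned that the overall energy balance should be close to even, with the cost of stripping two hydrogens from one molecule expected to be repaid by the new bonds in the others. It reasoned that a saddle point under such a balance should lie midway between the two ends. The climb itself was expected to be large. The forecaster argued that H5 would have to travel as a hydride-like atom to a carbon with no appetite for it. The forecaster thought that O8 would be hard to push off a vinyl carbon, and that all the bond changes would have to be synchronized in one ring. The forecaster assumed that exchanges of this type between neutral closed-shell molecules share a typical height, and it reasoned that the reluctance of C9 should push this case toward the upper side of that height. For the geometry, the forecaster expected the transfer of H5 to be about midway, with a correspondingly long contact to C9. The proton transfer to O8 was expected to be somewhat advanced, with a moderate stretch of the bond from N6 to H6.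

Turning to the optimised saddle point, the geometry comes before any energy. The carbon-bound hydrogen sits between its two carbons, with H5-C9 at 1.24 Å at the transition state and C5-H5 at 1.47 Å. On this contact, the forecast of 1.45 Å for H5-C9 is 0.21 Å longer than the calculated value. The nitrogen-bound hydrogen is found with N6-H6 at 1.32 Å and H6-O8 at 1.16 Å, against N6-H6 at 1.02 Å at the reactant end of the path. The blind forecast of 1.25 Å for N6-H6 at the transition state is 0.07 Å shorter than the calculated value and counts as a hit. The remaining bond of the ring appears as C9-O8 at 1.74 Å.

How far each bond has come is a question for the bond orders; charges are IAO charges and bond orders are Wiberg bond orders in the IAO basis, at B3LYP-D3(BJ)/def2-SVP. For the two bonds of the proton relay, at the transition state, N6-H6 and H6-O8 are about equally far along. Over the whole ring, the several forming and breaking bonds have made 58% of their change in bond order on average at the transition state, and the analysis assigns a synchronicity of 0.95 at the transition state. Regarding the shape of the route, the path has a single stage. As to where the saddle point lies along it, the blind forecast that the transition state would be central holds: the saddle point is central.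

The energies remain, and a convention is needed for them: energies are given in electronic energy at ωB97M-V/def2-TZVP//B3LYP-D3(BJ)/def2-SVP in the gas phase, unless something else is named, and a barrier is counted from the complex of the two partners. Between the two ends the calculation finds a reaction energy of 7.2 kcal/mol in electronic energy between the minima at the two ends of the path at ωB97M-V/def2-TZVP//B3LYP-D3(BJ)/def2-SVP in the gas phase. At this level and between these minima, the reaction lies uphill of the nearly even balance that the forecaster expected. A decomposition is available from the separated molecules, where the 68.2 kcal/mol of electronic energy to distort partner A, the 58.7 kcal/mol of electronic energy to distort partner B and the electronic interaction energy of -54.8 kcal/mol between them add up to the barrier of 72.1 kcal/mol in electronic energy above the separated molecules at B3LYP-D3(BJ)/def2-SVP in the gas phase. From the complex, the saddle point stands at a barrier in electronic energy above the complex of the two partners at ωB97M-V/def2-TZVP//B3LYP-D3(BJ)/def2-SVP in the gas phase that comes to 87.9 kcal/mol. For this height, the blind forecast of 50.0 kcal/mol for the barrier in electronic energy above the complex of the two partners at ωB97M-V/def2-TZVP//B3LYP-D3(BJ)/def2-SVP in the gas phase lies 37.9 kcal/mol under the calculated value.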